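`C[N+:1](=[CH2:3])[N-:2]C(=O)C(F)(F)F.CCOC(=O)[C:4]#[CH:7]`

Two new bonds have to be made, C3-C4 and N2-C7, in this reaction: `C[N+:1](=[CH2:3])[N-:2]C(=O)C(F)(F)F.CCOC(=O)[C:4]#[CH:7]>>CCOC(=O)[C:4]1=[CH:7][N:2](C(=O)C(F)(F)F)[N:1](C)[CH2:3]1`. As drawn, from left to right, this step is a 1,3-dipolar cycloaddition of an azomethine imine to an alkyne. C3-N1 drops to a single bond. C4-C7 is drawn triple on the left and double on the right.

Now the two partners as drawn. The first partner, `[CH2:3]=[N+:1](C)[N-:2]C(=O)C(F)(F)F`, has N1 carrying a methyl group and the formal plus charge, with a double bond out to the methylene end C3. N2 is bonded to N1, holds the formal minus charge and carries the trifluoroacetyl group, a carbonyl with a trifluoromethyl group on it. The second partner, `[CH:7]#[C:4]C(=O)OCC`, is a terminal alkyne: C7 is the end carbon with its one hydrogen, and C4 carries the ethyl ester group.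

Across the arrow, C3 bonds to C4, N2 bonds to C7, and N1 stays bonded to N2. The methyl group stays on N1, and the ring double bond lies between C4 and C7. C3 keeps its two hydrogens and C7 keeps its one. The product on the right is a five-membered ring with the two nitrogens side by side, and the ester and trifluoroacetyl groups are still on it. Nothing else on either partner has to change as drawn: the ethyl group, the two carbonyl groups and the trifluoromethyl group come through untouched.

Two conventions for everything that comes next: the level is B3LYP-D3(BJ)/def2-SVP in the gas phase, the energies are given in electronic energy and a barrier is counted from the complex of the two partners, unless something else is named, and by bond order is meant the Wiberg bond order in the IAO basis.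

Start with the distances C3-C4 and N2-C7 on the way up. 25% into the stretch of the path in which the bonds change, the electronic energy at B3LYP-D3(BJ)/def2-SVP in the gas phase stands at 9.8 kcal/mol above the complex of the two partners; C3-C4 is 2.45 Å long (bond order 0.16), N2-C7 is 2.27 Å long (0.21).

Where does the transition state lie? The transition state comes at 34% of the stretch of the path in which the bonds change. How high is it? The calculation puts the climb at a barrier of 10.5 kcal/mol above the complex of the two partners, in electronic energy at B3LYP-D3(BJ)/def2-SVP in the gas phase. Beside it stands a barrier of 13.4 kcal/mol above the complex of the two partners, in electronic energy at ωB97M-V/def2-TZVP//B3LYP-D3(BJ)/def2-SVP in the gas phase.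

How far have the two new bonds come at that point? At the transition state the two forming bonds stand, on average, at 25% of their change in bond order; under 40% counts as early and over 60% as late, so it is early; the per cent of the stretch measures something else, the place on the way. The path runs in one stage.

Then look again at C3-C4 and N2-C7 on the way down. 98% into the stretch of the path in which the bonds change, the electronic energy at B3LYP-D3(BJ)/def2-SVP in the gas phase stands at 42.0 kcal/mol below the complex of the two partners; C3-C4 is 1.53 Å long (bond order 0.97), N2-C7 is 1.45 Å long (1.05). The point at 98% of that stretch is not the path's end: its energy stands 18.6 kcal/mol above the minimum at the product end of the path. Across the whole path the calculation gives a -60.6 kcal/mol reaction energy between the minima at the two ends of the path, in electronic energy at B3LYP-D3(BJ)/def2-SVP in the gas phase.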